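Which bonds change in the step `COC(=O)CC[c:6]1[n:2][n:3][n:5](C)[n:9]1>>COC(=O)CC[C:6]#[N+:9][N-:5]C.[N:2]#[N:3]`, and how does its barrier stand?

The step drawn here, read from left to right, is a loss of dinitrogen from a 2-substituted tetrazole to a nitrile imine.

The bonds to break are C6-N2 and N5-N3; as drawn, no bond forms between atoms that start apart. The reactant `COC(=O)CC[c:6]1[n:2][n:3][n:5](C)[n:9]1` is a five-membered ring of one carbon and four nitrogens, linked in the sequence C6, N2, N3, N5, N9 and back to C6. C6 carries a chain of two methylene groups that ends in a methyl ester. N5 carries a methyl group, and N2, N3 and N9 carry no substituent. Cutting the two bonds splits the ring into two fragments. N2 and N3 leave as dinitrogen, `N#N`, drawn with a triple bond between them. The other fragment, `C[N-:5][N+:9]#[C:6]CCC(=O)OC`, is an open chain in which C6 is bonded to N9 and N9 to N5. In it C6-N9 is drawn as a triple bond, N9 bears a formal positive charge, and N5, with its methyl group, bears a formal negative charge.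

Nothing was optimised in a solvent model: the gas-phase geometries are kept, and the energy in such a model is computed on them as they are; every barrier here is an electronic energy at B3LYP-D3(BJ)/def2-SVP; barriers are heights above the reactant at its lowest located minimum. This step's barrier stands at 45.0 kcal/mol in the gas phase and at 47.7 kcal/mol in a conductor-like polarizable continuum model of acetonitrile: a change of +2.7 kcal/mol. With 274 steps of this class counted, eight of ten shifts lie from +1.0 kcal/mol to +3.6 kcal/mol, around a median of +3.0 kcal/mol; this step belongs to those counted and lies within that span. Where a further step of this class comes in, add 3.0 kcal/mol to its barrier in the gas phase to estimate the one in the conductor-like model of acetonitrile; the margin on that is 2.0 kcal/mol, the farthest that the span runs from its median; no error of a continuum model is in that margin, only the spread of the shift; more than half of the median shift is margin here (2.0 kcal/mol of 3.0 kcal/mol): the direction carries to a further step, the size much less so. With this step's own numbers the rule reads 45.0 kcal/mol plus 3.0 kcal/mol, or 48.0 kcal/mol; in the conductor-like model of acetonitrile the calculation finds 47.7 kcal/mol; the gap, 0.3 kcal/mol, lies inside the margin; with nothing added the gap would be 2.7 kcal/mol.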